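Student: How high is the barrier for `COC[CH2:1][OH:9].C/[N:3]=[CH:5]/c1cccnc1>>COC[CH:1]=[O:9].C[NH:3][CH2:5]c1cccnc1`, and what does its transition state look like?

Tutor: Seeing only the structures, a forecaster would first think of one concerted event: H1 would move from C1 to C5 while H9 would move from O9 to N3.

The step drawn here, read from left to right, is an uncatalysed transfer of two hydrogens from an alcohol to an imine.

Partner A is `COC[CH2:1][OH:9]`, which bears C1, H1, H9 and O9, and partner B is `C/[N:3]=[CH:5]/c1cccnc1`, which bears N3 and C5.

Before we go on, read the drawing with care. On the left, C1 carries H1 and O9, O9 carries H9, and C5 is doubly bonded to N3. H1-C1 and O9-H9 break, while H1-C5 and H9-N3 form. C1-O9 rises to a double bond, and C5-N3 drops to a single bond. On the right stand an aldehyde and an amine. The methoxy group and the pyridine ring are drawn alike on both sides.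

Now follow the forecaster's reasoning. It reasoned that an uncatalysed step would get no help from an acid, a base or a metal, and it expected the reorganisation of electrons to be costly. The forecaster thought that the methoxymethyl group on C1 would activate that carbon only modestly. It thought that the pyridyl ring on C5 would leave that carbon somewhat less eager to accept H1. The forecaster reasoned that the proton transfer would be the easier part and would run ahead. It expected the heavier hydride motion to set the barrier. The forecaster concluded with one firm figure for the barrier above the complex.

For the structure of the saddle point, H9 should be on its way to N3 without having arrived, and O9-H9 should be stretched only moderately. The forecaster inferred one length for each of those two bonds. It reasoned that the carbon-oxygen bond at C1 should tighten toward a carbonyl as H1 leaves. The double bond between N3 and C5 should likewise relax as N3 takes up H9. The forecaster pictured both transfers as partly complete and the heavy atoms as intermediate between the two sides. That should make the transition state central.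

Student: So what does the calculation say about the energy?

Tutor: Let us set the terms. Unless something else is named, an energy here is an electronic energy at ωB97M-V/def2-TZVP on geometries from B3LYP-D3(BJ)/def2-SVP in the gas phase and a barrier is counted from the complex of the two partners. The path runs in one stage. What does the change of shape cost each molecule? The electronic distortion energy of partner B at B3LYP-D3(BJ)/def2-SVP in the gas phase, 10.0 kcal/mol, is smaller than that of partner A, 79.2 kcal/mol. Against that cost stands an electronic interaction energy of -66.5 kcal/mol between the two distorted partners at the transition state at B3LYP-D3(BJ)/def2-SVP in the gas phase. Which pair of frontier orbitals lies closer? The gap from the HOMO of partner A to the LUMO of partner B at B3LYP-D3(BJ)/def2-SVP, 5.2 eV, is smaller than the gap from the HOMO of partner B to the LUMO of partner A at B3LYP-D3(BJ)/def2-SVP, 8.2 eV. The step itself has a reaction energy that comes to 1.2 kcal/mol between the minima at the two ends of the path, in electronic energy at ωB97M-V/def2-TZVP//B3LYP-D3(BJ)/def2-SVP in the gas phase. And the climb? One set of structures, the saddle point and the minima on both sides as optimised at B3LYP-D3(BJ)/def2-SVP, gives a barrier in electronic energy above the complex of the two partners in the gas phase of 33.0 kcal/mol at B3LYP-D3(BJ)/def2-SVP, 38.0 kcal/mol at M06-2X/6-311+G(d,p), 37.9 kcal/mol at M06-2X/def2-TZVP, 35.8 kcal/mol at ωB97X-D/def2-SVP and 37.8 kcal/mol at ωB97M-V/def2-TZVP. The blind forecast of 34.0 kcal/mol for the barrier in electronic energy above the complex of the two partners at ωB97M-V/def2-TZVP//B3LYP-D3(BJ)/def2-SVP in the gas phase lies 3.8 kcal/mol under the calculated value.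

Student: And the two bonds of the moving proton?

Tutor: The computed path takes O9-H9 from an O9-H9 distance of 0.99 Å at the reactant end of the path to an O9-H9 distance of 1.46 Å at the transition state. The forecast of 1.18 Å for O9-H9 is 0.28 Å shorter than the calculated value. For H9-N3, the optimised structures pair an H9-N3 distance of 1.02 Å at the product end of the path with an H9-N3 distance of 1.10 Å at the transition state. The forecast of 1.30 Å for H9-N3 is 0.20 Å longer than the calculated value. For H1, the saddle point has an H1-C1 distance of 1.27 Å and an H1-C5 distance of 1.53 Å.

Student: How far has each bond come by then?

Tutor: Here we need two more definitions. The charges are IAO charges and the bond orders are of Wiberg's kind, in the IAO basis, at B3LYP-D3(BJ)/def2-SVP. Did any charge cross between the molecules? Partner B has given up 0.03 e of charge at the transition state, and partner A has taken up 0.03 e of charge at the transition state. Now the bonds to hydrogen. The bond order of H1-C1 at the transition state, 0.57, is larger than that of O9-H9, 0.23, and the bond order of H1-C5 at the transition state, 0.32, is smaller than that of H9-N3, 0.67. Between the heavy atoms, the saddle point has a C1-O9 bond order of 1.32 at the transition state and a C5-N3 bond order of 1.36. Next come the shares of each change. O9-H9 has made 72% of its change in bond order, and H9-N3 has made 71% of its change in bond order. H1-C1 has made 39% of its change in bond order, and H1-C5 has made 35% of its change in bond order. On average the four forming and breaking bonds stand at 54% of their change in bond order. The blind forecast that the transition state would be central holds: the saddle point is central.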